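Student: How high is the barrier of this rearrangement, and how far does the number depend on the level that is named with it?

Tutor: Let us begin with the molecule as drawn, `C1COC(/[CH:7]=[CH:5]/[CH2:1][O:6][CH:2]=[CH2:3])O1`. An oxygen, O6, links two carbon fragments. On one side it carries a vinyl group, C2 doubly bonded to the terminal methylene C3. On the other side it carries the methylene C1, which leads on to the double bond between C5 and C7. C7 also bears a five-membered ring that holds two oxygen atoms, and this ring takes no part in the bond changes. Now read the product, `C1COC([C@@H:7]([CH2:3][CH:2]=[O:6])[CH:5]=[CH2:1])O1`. C3-C7 forms. O6-C1 breaks. C2-O6 rises to a double bond, so an aldehyde group appears at C2. C1-C5 rises to a double bond, which gives a new terminal vinyl group. C3-C2 drops to a single bond, and C5-C7 drops to a single bond. C7 becomes a stereocentre that carries the five-membered ring, the vinyl group and the chain to the aldehyde.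

At the saddle point the reacting atoms form a ring of six atoms, and its shape is a chair. The saddle point and the minima on both sides of it were optimised at B3LYP-D3(BJ)/def2-SVP; each further level is a single point on those geometries.

What does the climb to that chair cost at the level of the geometries? What do the other levels give for it? Before any energy, a word on the convention: the level is B3LYP-D3(BJ)/def2-SVP in the gas phase and the energies are given in electronic energy, unless something else is named; a barrier is counted from the reactant at its lowest located minimum.

For the barriers, the barrier in electronic energy above the reactant at its lowest located minimum in the gas phase, always with the saddle point and the minima on both sides as optimised at B3LYP-D3(BJ)/def2-SVP, comes to 27.6 kcal/mol at B3LYP-D3(BJ)/def2-SVP, 32.9 kcal/mol at M06-2X/6-311+G(d,p) and 33.9 kcal/mol at M06-2X/def2-TZVP.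

The reaction energies come next. The level of the geometries yields a reaction energy of -19.9 kcal/mol in electronic energy between the separate, relaxed molecules of the two sides at B3LYP-D3(BJ)/def2-SVP in the gas phase. The next level in the series has a reaction energy of -19.4 kcal/mol in electronic energy between the separate, relaxed molecules of the two sides at M06-2X/6-311+G(d,p)//B3LYP-D3(BJ)/def2-SVP in the gas phase. With the remaining level comes a reaction energy of -17.3 kcal/mol in electronic energy between the separate, relaxed molecules of the two sides at M06-2X/def2-TZVP//B3LYP-D3(BJ)/def2-SVP in the gas phase.

Now the shifts of the barrier against the level of the geometries, in the same order. As the calculation finds, going from B3LYP-D3(BJ)/def2-SVP to M06-2X/6-311+G(d,p)//B3LYP-D3(BJ)/def2-SVP, in electronic energy in the gas phase, raises the barrier, counted from the reactant at its lowest located minimum, by 5.3 kcal/mol. For the other single point, going from B3LYP-D3(BJ)/def2-SVP to M06-2X/def2-TZVP//B3LYP-D3(BJ)/def2-SVP, in electronic energy in the gas phase, raises the barrier, counted from the reactant at its lowest located minimum, by 6.3 kcal/mol.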